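The bonds that have to be made and broken can be read from the scheme: `c1ccc([C:3]([CH:10]=[C:5]=[O:7])=[O:1])cc1.FC(F)[CH:2]=[O:9]>>FC(F)[C@@H:2]1[O:1][C:3](c2ccccc2)=[CH:10][C:5](=[O:7])[O:9]1`. Two bonds form, O1-C2 and C5-O9, and no bond breaks outright; the rest of the work is a reshuffling of double bonds. All the atoms of both partners are in the product, so this is a plain addition of one molecule to the other.

The left-hand partner is a benzoyl ketene. Its ketone carbon C3 carries the phenyl ring and the ketone oxygen O1. C3 is joined through C10, which bears one hydrogen, to the ketene carbon C5, which bears O7. The right-hand partner is difluoroacetaldehyde, with the aldehyde carbon C2 double-bonded to O9 and carrying the difluoromethyl group. The ketone oxygen and the aldehyde carbon are the pair joined in O1-C2, and the ketene carbon and the aldehyde oxygen are the pair joined in C5-O9.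

Now walk round the product. O1 is bonded to C2, and C2 is tied through O9 to C5, so the two molecules are joined at both ends. The product ring has six members: O1, C2, O9, C5, C10 and C3. The double bonds change places to suit. O1-C3 drops to a single bond, C3-C10 rises to a double bond, and C10-C5 drops to a single bond, which moves the carbon-carbon double bond of the ketene one position along the chain. C2-O9 drops to a single bond as well. Count the valences and every atom comes out right: C5 keeps O7 as a carbonyl oxygen, C3 keeps the phenyl ring and C10 keeps its hydrogen. C2 becomes a stereocentre, with hydrogen, the difluoromethyl group, O1 and O9 on it. No atom in the scheme carries a formal charge on either side.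

Each number in a solvent rests on single points at the gas-phase geometries, in electronic energy at B3LYP-D3(BJ)/def2-SVP, and is set against the gas phase; the barrier is counted from the complex of the two partners; up to 0.5 kcal/mol counts as about the same. The calculation finds a barrier of 5.2 kcal/mol in the gas phase for this step. In acetonitrile the conductor-like model raises the barrier by 1.1 kcal/mol and SMD raises it by 0.8 kcal/mol. In toluene the conductor-like model raises the barrier by 0.6 kcal/mol and SMD raises it by 0.3 kcal/mol: the second counts as about the same as in the gas phase. Acetonitrile and toluene leave the barrier about where the other does, 0.5 kcal/mol apart, both in the conductor-like model. By charge is meant the IAO charge. The labelled atoms are, as drawn, O1 and C3 of the ketone, C10, C5 and O7 of the ketene, and C2 and O9 of the aldehyde; at them O1-C2 and C5-O9 form, C3-C10 rises to a double bond, and O1-C3, C10-C5 and C2-O9 drop to single bonds. The labelled atoms bear about as much charge, whatever its sign, at the transition state as at the reactant end of the path. In every 100 steps computed alike whose labelled atoms bear about as much charge, signs aside, at the transition state, acetonitrile in the conductor-like model lowers the barrier in 46, raises it in 18 and leaves it about the same in 36: this step belongs to the 18 with the higher barrier; in SMD acetonitrile raises this step's barrier.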